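In `CCOC(=O)[C:4]#[N+:1][S-:3].Fc1ccc([CH:5]=[O:8])cc1>>CCOC(=O)[C:4]1=[N:1][S:3][C@H:5](c2ccc(F)cc2)[O:8]1` the bonds to be made are C4-O8 and S3-C5. O8-C5 drops to a single bond, and C4-N1 is drawn triple on the left and double on the right. As drawn, from left to right, this step is a 1,3-dipolar cycloaddition of a nitrile sulfide to a carbonyl group. Partner A is `CCOC(=O)[C:4]#[N+:1][S-:3]`, which bears N1, S3 and C4, and partner B is `[O:8]=[CH:5]c1ccc(F)cc1`, which bears C5 and O8. C4 carries the ester group; C5 carries a hydrogen and the fluorinated benzene ring. The product is a five-membered ring.

What does the drawing leave open? How far has each new bond come at the saddle point, where does that point lie between the two ends, and which partner gives electrons? Each of these needs its own answer, and geometry comes first.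

The optimised saddle point has lengths of 1.89 Å for C4-O8 and 2.70 Å for S3-C5 at the transition state. The ring closes on a C4-O8 distance of 1.37 Å at the product end of the path and an S3-C5 distance of 1.90 Å. Two different bonds cannot be compared by length alone, so a common measure is needed. By bond order is meant the Wiberg bond order in the IAO basis, by charge the IAO charge, at B3LYP-D3(BJ)/def2-SVP. In these terms, C4-O8 stands at 35% of its change in bond order at the transition state, and S3-C5 stands at 31% of its change in bond order. C4-O8 and S3-C5 are about equally far along at the transition state. What about the two multiple bonds? The same structure shows a bond order of 2.12 for C4-N1 at the transition state and a bond order of 1.52 for O8-C5. Where, then, does this point lie? The saddle point is early, and along the path the bonds change in one stage.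

Which way do electrons move? Partner A has given up 0.03 e of charge at the transition state, and partner B has taken up 0.03 e of charge at the transition state. Do the frontier orbitals point the same way? Here, the gap from the HOMO of partner B to the LUMO of partner A at B3LYP-D3(BJ)/def2-SVP, 4.9 eV, is larger than the gap from the HOMO of partner A to the LUMO of partner B at B3LYP-D3(BJ)/def2-SVP, 4.5 eV.

How high is the climb? What follows is electronic energy at ωB97M-V/def2-TZVP on geometries from B3LYP-D3(BJ)/def2-SVP in the gas phase, with each barrier counted from the separated molecules, wherever nothing else is named. The calculation gives a barrier that comes to 6.1 kcal/mol in electronic energy above the separated molecules at ωB97M-V/def2-TZVP//B3LYP-D3(BJ)/def2-SVP in the gas phase. What does it cost to bend each partner into shape? The electronic distortion energy of partner A at B3LYP-D3(BJ)/def2-SVP in the gas phase, 17.9 kcal/mol, is larger than that of partner B, 3.3 kcal/mol. Against that stands an electronic interaction energy of -18.7 kcal/mol between the two distorted partners at the transition state at B3LYP-D3(BJ)/def2-SVP in the gas phase. Where does the step end? It closes with a -38.6 kcal/mol reaction energy in electronic energy between the separate, relaxed molecules of the two sides at ωB97M-V/def2-TZVP//B3LYP-D3(BJ)/def2-SVP in the gas phase.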